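This case joins a three-atom partner, `[CH:3]#[N+:2][CH2-:7]`, to an alkene, `C/[CH:6]=[CH:9]/Sc1ccccc1`. In the three-atom partner, C3 carries one hydrogen and is joined to N2 by a triple bond. N2 stands in the middle of the chain with a formal positive charge, and C7 is a methylene end with a formal negative charge. In the alkene, a methyl group sits on C6 and a phenylthio group on C9, with the sulfur bound directly to C9. These two groups are drawn trans across the double bond, and C6 and C9 each carry one hydrogen besides.

The product as drawn is `C[C@H:6]1[CH2:7][N:2]=[CH:3][C@@H:9]1Sc1ccccc1`. It contains a five-membered ring, and reading round it gives C6, C7, N2, C3 and C9: all three atoms of the chain and both alkene carbons. Closing this ring takes two new carbon-carbon bonds, one at each end of the chain. C3 is bonded to C9 in the product, so the ring carbon of the imine double bond stands next to the sulfur-bearing carbon. C7 is bonded to C6, so the ring methylene stands next to the methyl-bearing carbon. The former alkene carbons are neighbours in the ring, and both are stereocentres as drawn. The triple bond of the three-atom partner appears in the product as a ring double bond, and no formal charge remains. No hydrogen moves in this step, and the phenyl ring and the methyl group pass through it unchanged. The drawings stop there: they show which bonds change and give no height for the barrier.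

Energies are electronic, at B3LYP-D3(BJ)/def2-SVP; the barrier is counted from the complex of the two partners; each number in a solvent rests on single points at the gas-phase geometries and is set against the gas phase; 0.5 kcal/mol or less counts as about the same. The calculation assigns this step a barrier of 12.8 kcal/mol in the gas phase. For acetonitrile, the conductor-like model lowers the barrier by 0.5 kcal/mol; SMD lowers it by 0.6 kcal/mol: the first counts as about the same as in the gas phase. For toluene, the conductor-like model lowers the barrier by 0.2 kcal/mol; SMD lowers it by 0.5 kcal/mol: both count as about the same as in the gas phase. Acetonitrile and toluene leave the barrier about where the other does, 0.3 kcal/mol apart, both in the conductor-like model. Charges are IAO charges. The labelled atoms are C3, N2 and C7 of the three-atom partner and C6 and C9 of the alkene; at them C3-C9 forms, C7-C6 forms, and C9-C6 drops to a single bond. Signs aside, the labelled atoms bear 0.14 e less charge at the transition state than at the reactant end of the path. In every 100 steps computed alike whose labelled atoms bear over 0.10 e less charge, signs aside, at the transition state, acetonitrile in the conductor-like model lowers the barrier in 31, raises it in 32 and leaves it about the same in 37: this step belongs to the 37 with about the same barrier; in SMD acetonitrile lowers this step's barrier.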